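`CC/[CH:9]=[N+:1](/C)[O-:7].O=C(C(F)(F)F)[CH:6]=[CH2:2]>>CC[C@H:9]1[N:1](C)[O:7][C@H:6](C(=O)C(F)(F)F)[CH2:2]1`

`CC/[CH:9]=[N+:1](/C)[O-:7].C[CH:6]=[CH2:2]>>CC[C@@H:9]1[N:1](C)[O:7][C@@H:6](C)[CH2:2]1`

Taken from left to right as drawn, each of the two reactions is a 1,3-dipolar cycloaddition of a nitrone to an alkene.

Both reactions start from the same nitrone and end in a ring. On the left-hand side of the trifluoroacetyl member and of the methyl member alike, C9 carries an ethyl group and is double-bonded to N1; N1 carries a methyl group and O7, with a positive formal charge on N1 and a negative one on O7. The other molecule on that side is an alkene, with a methylene end C2 double-bonded to C6. The right-hand side of each reaction is one molecule, a five-membered ring of C9, N1, O7, C6 and C2 with no formal charges. This ring has two bonds that the left-hand side lacks: C9-C2 forms, and O7-C6 forms. C9-N1 drops to a single bond, and C2-C6 drops to a single bond. The one group changed is the group on C6: trifluoroacetyl in the trifluoroacetyl member, methyl in the methyl member. It sits on an atom whose bonds change, on both sides: on the left-hand side on the alkene carbon C6, on the right-hand side on the ring atom C6, which is bonded to O7 and C2.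

Which member has the lower, that is the more negative, reaction energy is said only for differences above 1.0 kcal/mol; a reaction energy is, for both members, the difference between the separate, relaxed molecules of the two sides, left-hand side subtracted from right-hand side; reactants and products keep their gas-phase structures, and the solvent model is applied to these in a single-point calculation; neither the kind of energy nor the level changes: each number is an electronic reaction energy at B3LYP-D3(BJ)/def2-SVP.

In the gas phase the trifluoroacetyl member shows a reaction energy of -27.8 kcal/mol, the methyl member one of -30.6 kcal/mol; the two differ by 2.8 kcal/mol, with the methyl member the lower.

The trifluoroacetyl member has a reaction energy of -25.7 kcal/mol in a conductor-like polarizable continuum model of toluene, the methyl member one of -28.5 kcal/mol; the difference comes to 2.8 kcal/mol, and the lower value belongs to the methyl member.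

Subtracting the trifluoroacetyl member's reaction energy from the methyl member's gives the energy of a formal exchange: the methyl member's reaction forwards, the trifluoroacetyl member's backwards.

Between the gas phase and the conductor-like model of toluene the shifts in reaction energy are +2.1 kcal/mol for the trifluoroacetyl member, +2.1 kcal/mol for the methyl member; the difference is -2.8 kcal/mol both times: unchanged to the tenth.

For 542 counted pairs from 654 reactions of the class, a reaction energy shifts by 2.2 kcal/mol in the median, a difference by 0.4 kcal/mol (sizes only); eight in ten differences change by 0.8 kcal/mol at most; a lower member is named in the gas phase in 389 pairs; in the conductor-like model of toluene that member stays lower in 359, gives way in none, and the call is too close in 30; this pair was itself counted for the class.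

In the case of one more pair from this class, the difference in the gas phase serves as the estimate in the conductor-like model of toluene, to within 0.8 kcal/mol eight times out of ten; in 359 of the 389 ranked pairs the lower member stays the same; a difference changes by 0.4 kcal/mol in the median, a reaction energy on its own shifts by 2.2 kcal/mol: at least twice as much; what is measured is the change of medium, not the error of the continuum model.

In this pair the difference is the same to the tenth at both settings, within the rule's 0.8 kcal/mol; and the methyl member keeps the lower reaction energy from the gas phase to the conductor-like model of toluene.

How often such an estimate holds was counted on some computed cases of the class; for further cases it may hold less often.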